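Put yourself where the forecaster stood. It could see the structures, the bonds that change, the level and the medium. What could it not see? Any number from the calculation. You start where it started, with the step as drawn: `[CH:5]#[N+:2][CH2-:9].CNC(=O)[CH:8]=[CH2:4]>>CNC(=O)[C@H:8]1[CH:5]=[N:2][CH2:9][CH2:4]1`.

The step drawn here, read from left to right, is a 1,3-dipolar cycloaddition of a nitrile ylide to an alkene. Partner A is `[CH:5]#[N+:2][CH2-:9]`, which bears N2, C5 and C9, and partner B is `[CH2:4]=[CH:8]C(=O)NC`, which bears C4 and C8. In partner A, N2 stands between C5 and C9, with a formal positive charge on N2 and a formal negative charge on C9. In partner B, C8 carries the amide group and C4 is the methylene end. Two bonds form, C5-C8 and C9-C4. The product carries a five-membered ring with a carbon-nitrogen double bond, and C8 is now a stereocentre.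

What would you do with that, with no computer at hand? The forecaster reasoned that partner A would be a strongly nucleophilic dipole and that the amide group would make the alkene of partner B electron poor. It expected that meeting to give a low barrier. The forecaster argued that C9 would be the most electron-rich end of the dipole and that C4 would be the better acceptor. It expected C9-C4 to be the shorter of the two forming bonds and C5-C8 the longer. The forecaster judged that a low barrier and the strong energy release of closing two sigma bonds and a ring would point to an early transition state. Both forming bonds should still be long there.

Now to the calculation, and to the shape of the path: the path runs in one stage. The transition state is s-cis, with the oxygen of the carbonyl group on C8 on the same side of its bond to C8 as the double bond C8-C4. Where does C5-C8 stand at that point? The optimised structure has C5-C8 measuring 2.49 Å at the transition state. The forecast of 2.70 Å for C5-C8 turned out 0.21 Å too long. And C9-C4? The same structure has C9-C4 measuring 2.38 Å. The forecast of 2.22 Å for C9-C4 turned out 0.16 Å too short. For a yardstick, take C5-C8 measuring 1.53 Å at the product end of the path and C9-C4 measuring 1.55 Å.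

One convention before we go on: charges are IAO charges and bond orders are Wiberg bond orders in the IAO basis, at B3LYP-D3(BJ)/def2-SVP. How far have the two forming bonds come? The saddle point shows C5-C8 with a bond order of 0.20 at the transition state and C9-C4 with a bond order of 0.27. Inside the partners, the same point shows C8-C4 with a bond order of 1.65 and N2-C9 with a bond order of 1.45. In terms of progress, C5-C8 has made 20% of its change in bond order, and C9-C4 has made 27% of its change in bond order. On average the two forming bonds stand at 24% of their change in bond order, alongside a synchronicity of 0.85 at the transition state. The blind forecast that the transition state would be early holds: the transition state is early.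

What does reaching that geometry cost? One more convention, now for the energies: here the level is M06-2X/def2-TZVP//B3LYP-D3(BJ)/def2-SVP in the gas phase, energies are told in electronic energy and a barrier is measured from the complex of the two partners, save where something else is named. Distorting the partners has its price, and the calculation puts the first item at 10.4 kcal/mol of electronic energy to distort partner A into its transition-state shape at B3LYP-D3(BJ)/def2-SVP in the gas phase. Partner B asks for 3.1 kcal/mol of electronic energy to distort partner B into its transition-state shape at B3LYP-D3(BJ)/def2-SVP in the gas phase. Against that cost stands an electronic interaction energy of -13.4 kcal/mol between the two distorted partners at the transition state at B3LYP-D3(BJ)/def2-SVP in the gas phase.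

What of the step as a whole? It comes with a reaction energy of -66.4 kcal/mol between the minima at the two ends of the path, in electronic energy at M06-2X/def2-TZVP//B3LYP-D3(BJ)/def2-SVP in the gas phase. How high is the climb, then? The calculation arrives at a barrier of 8.6 kcal/mol above the complex of the two partners, in electronic energy at M06-2X/def2-TZVP//B3LYP-D3(BJ)/def2-SVP in the gas phase. The blind forecast of 6.5 kcal/mol for the barrier in electronic energy above the complex of the two partners at M06-2X/def2-TZVP//B3LYP-D3(BJ)/def2-SVP in the gas phase turned out 2.1 kcal/mol too low.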